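`CS[C:6](=[S:2])[O:1][C@H:7](C(C)=O)[CH2:3]C(C)C>>CS[C:6]([SH:2])=[O:1].CC(=O)/[CH:7]=[CH:3]/C(C)C`

`CS[C:6](=[S:2])[O:1][C@@H:7](C(C)=O)[CH2:3]c1ccccc1>>CS[C:6]([SH:2])=[O:1].CC(=O)/[CH:7]=[CH:3]/c1ccccc1`

Taken from left to right as drawn, the one reaction is a Chugaev elimination and so is the other.

The isopropyl member and the phenyl member share one framework on the left-hand side: a xanthate with a methylthio group on C6, S2 as the thiocarbonyl sulfur on C6, and O1 as the link from C6 to C7. C7 bears an acetyl group and is bonded to C3, and C3 holds two hydrogens, one of them named H3. This single molecule is the whole left-hand side of each member. The right-hand side of each member has two molecules. One is identical in both members: C6 keeps its methylthio group, S2 now bears the former H3, and O1 is bonded to C6 alone. The other is an enone, with the acetyl group on C7 and a double bond between C7 and C3.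

Between the two sides, H3-S2 forms, H3-C3 breaks and C7-O1 breaks. C3-C7 rises to a double bond, O1-C6 rises to a double bond, and C6-S2 drops to a single bond.

The one change from member to member is the group on C3: isopropyl in the isopropyl member, phenyl in the phenyl member. On the left-hand side this group sits directly on C3, an atom whose bonds change, and next to C7. On the right-hand side it sits on the same atom, at one end of the C3-C7 double bond, with the acetyl group at the other end.

Which member has the lower, that is the more negative, reaction energy is said only for differences above 1.0 kcal/mol; structures are not part of the comparison: reactants and products are the gas-phase ones in both media; the reaction energies compared are electronic ones, from the single level B3LYP-D3(BJ)/def2-SVP; a reaction energy is, for both members, the difference between the separate, relaxed molecules of the two sides, left-hand side subtracted from right-hand side.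

For the reaction energy in the gas phase the calculation returns 12.3 kcal/mol for the isopropyl member and 9.0 kcal/mol for the phenyl member; the difference comes to 3.3 kcal/mol, and the lower value belongs to the phenyl member.

In a conductor-like polarizable continuum model of toluene the isopropyl member shows a reaction energy of 10.9 kcal/mol, the phenyl member one of 7.6 kcal/mol: a difference of 3.3 kcal/mol, and the phenyl member lies lower.

The phenyl member's reaction energy less the isopropyl member's equals the energy of an exchange on paper, in which the phenyl member's reaction runs forwards and the isopropyl member's backwards.

The shifts from the gas phase to the conductor-like model of toluene are -1.4 kcal/mol (the isopropyl member) and -1.4 kcal/mol (the phenyl member); the difference is -3.3 kcal/mol both times: unchanged to the tenth.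

In this class, where 75 pairs of 92 reactions are counted, one reaction energy shifts by 0.6 kcal/mol and a pair's difference by 0.2 kcal/mol (median sizes); in eight pairs out of ten the difference changes by 0.5 kcal/mol at most; ranking is possible in the gas phase for 61 pairs: in the conductor-like model of toluene the ranking comes out the same in 60, opposite in none, too close to call in 1; this pair was itself counted.

If a further pair from the class is to be judged, no correction is applied: the difference in the gas phase is taken over in the conductor-like model of toluene, and eight times out of ten that misses by 0.5 kcal/mol or less; in 60 of the 61 ranked pairs the lower member stays the same; for a single reaction energy the median shift is 0.6 kcal/mol, two times the difference's 0.2 kcal/mol or more; whether the continuum model is right in itself, these counts do not say.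

The rule holds exactly here: the difference is the same to the tenth at both settings; the ranking is the same both times: the phenyl member lies lower in the gas phase and in the conductor-like model of toluene.

How often such an estimate holds was counted on some computed cases of the class; for further cases it may hold less often.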